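In the step `Cc1c([C:7](C)=[O:1])[n+]([O-])c2cc(Cl)ccc2[n+]1[O-].[IrH+:6]<-1<-2<-3<-4<-5([O:4]CC[NH:5]5C)<-[c]5(C)[c]4(C)[c]1([c-]2([c]35C)C)C>>Cc1c([C@@H:7](C)[OH:1])[n+]([O-])c2cc(Cl)ccc2[n+]1[O-].[Ir+:6]<-1<-2<-3<-45([O:4]CC[N:5]5C)<-[c]5([c]4(C)[c-]1([c]2(C)[c]35C)C)C`, an acetylquinoxaline dioxide meets an iridium hydride complex: as the drawing has it, C7-H6 and O1-H5 form, and Ir6-H6 and N5-H5 break. The step is the reduction of a carbonyl group by an iridium hydride and the amine bound beside it. At the start Ir6 bears pentamethylcyclopentadienyl and an amino alkoxide. The chelate runs from O4 through an ethylene chain to N5, closing a five-membered ring with Ir6, and N5 carries a methyl group and H5, while H6 sits on Ir6 itself. The acceptor C7-O1 is an acetyl carbonyl on the heterocycle, with a methyl group on the neighbouring ring carbon and a chlorine on the fused benzene ring. The neural network potential OrbMol v2 supplied the energies and coordinates. The two molecules lie together as a single complex at the start and at the end. This is one step of the cycle, from a complex treated as already formed. The whole is neutral, as the charges drawn on the metal and on its ring cancel. The aromatic ring on C7 faces the ring ligand of Ir6, and the opposite arrangement was not computed.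

The forecaster saw the drawing, the kind of step, the method and a note on the starting form, and no number. The forecaster took the step for one concerted transfer, with H6 passing to C7 while H5 on N5 went to O1. It judged the donor strong, as the electron-rich ring ligand and the anionic alkoxide made the hydride on Ir6 very hydridic. It judged the acceptor strong too, on a ring drained of electrons by the oxidised nitrogens and the chlorine, and it reasoned that the neighbouring methyl twisted the acetyl group partly out of conjugation, which made the carbonyl more reactive still. From this it pictured a low barrier and an early saddle point led by the hydride, with the proton lagging behind. It weighed crowding between the ring ligand and the aromatic group against the attraction of contact between the rings, and it noted that the start was already held by a hydrogen bond through N5-H5, leaving little further gain from association. For the overall energy it set the favourable reduction of an activated ketone, and a final metal fragment eased by nitrogen and oxygen donation into the vacant site, against the cost of losing the metal hydride and the amine, and it settled on a mildly downhill step. At the saddle point it pictured the forming bond from C7 to H6 still long and Ir6-H6 only a little stretched.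

The answer now turns from the forecast to the computed path. OrbMol v2 approximates ωB97M-V/def2-TZVPD; a small network trained at that level on similar steps corrected its electronic energies. Zero-point energy is not part of the electronic energies, and a hydrogen moves in this step. Gas-phase electronic energy is meant, counted from the starting form. The step passes through a saddle point 10.8 kcal/mol above the start. The barrier is counted from a single arrangement and conformer of the partners, and a lower one may exist. Counted from the start, the final form is 9.3 kcal/mol lower.

The passage of the hydride comes first. Ir6-H6 is 1.59 Å in the starting form and 1.77 Å at the top of the barrier. At the top of the barrier C7-H6 is 1.40 Å, in the final form 1.09 Å. The angle Ir6-H6-C7 measures 149° at the top of the barrier. The passage of the proton comes next. N5-H5 is 1.02 Å in the starting form and 1.05 Å at the top of the barrier. O1-H5 is 0.99 Å in the final form. The saddle-point length of O1-H5 is left out, as the method fixes it less well. The carbonyl and the chelate complete the picture. O1-C7 stands at 1.27 Å at the top of the barrier, against 1.21 Å in the starting form and 1.41 Å in the final form. Ir6-N5 stands at 2.12 Å at the top of the barrier, against 2.15 Å in the starting form and 1.98 Å in the final form. At the top of the barrier Ir6-O4 comes to 2.04 Å; it is 2.08 Å in the starting form and 1.96 Å in the final form.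

Set beside these results, the forecast can now be scored item by item. On the barrier the forecaster said 8.0 kcal/mol, which is 2.8 kcal/mol too low. The guess for the end minus the start, -3.0 kcal/mol, was 6.3 kcal/mol too high. For C7-H6 in the transition structure the forecast was 1.60 Å, 0.20 Å too long. On Ir6-H6 in the transition structure the forecaster named 1.73 Å, which is 0.04 Å too short.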